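How far along its path does the saddle point of this nitrone step lie, and does that go with the rest of its class?

Let us take it slowly, and start at the reactant end of the path, where every bond is still as drawn in the two reactants. The whole change, with labels on the reacting atoms, is `c1ccc([N+:8](=[CH2:5])[O-:4])cc1.N#CC[CH:9]=[CH2:1]>>N#CC[C@H:9]1[CH2:5][N:8](c2ccccc2)[O:4][CH2:1]1`. As drawn, from left to right, this step is a 1,3-dipolar cycloaddition of a nitrone to an alkene.

Take the nitrone, `c1ccc([N+:8](=[CH2:5])[O-:4])cc1`. Its three reacting atoms form a chain: C5, N8, O4. C5 is a methylene end, with two hydrogens, and it is doubly bonded to N8. N8 carries a formal positive charge and a phenyl group. O4 is singly bonded to N8, carries a formal negative charge, and bears nothing else. The phenyl group therefore stands on the middle atom of the chain, next to both C5 and O4.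

Now the alkene, `N#CC[CH:9]=[CH2:1]`. Its double bond joins C9 and C1. C1 is a methylene end with two hydrogens and no other group. C9 has one hydrogen and a methylene group, and that methylene group carries the cyano group. The cyano group thus stands one carbon away from C9.

Which atoms meet? Read the labels across to the product, `N#CC[C@H:9]1[CH2:5][N:8](c2ccccc2)[O:4][CH2:1]1`. C5 is now bonded to C9, and O4 is now bonded to C1: C5-C9 forms, and O4-C1 forms. Those are the two new bonds. Two other bonds change in order: C5-N8 drops to a single bond, and C9-C1 drops to a single bond. Neither of these is lost, since C5 stays attached to N8 and C9 stays attached to C1. The nitrogen-oxygen bond is drawn single on both sides, and the product shows no formal charges on N8 and O4.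

Walk round the ring of the product: C9, C5, N8, O4, C1 and back to C9, so it is a five-membered ring. The phenyl group stays on N8. C5 and C1 are ring methylene groups, C5 between N8 and C9, and C1 between O4 and C9. C9 is the one ring carbon with a substituent: it bears one hydrogen and the methylene group with the cyano group, and the product is drawn with a defined configuration there.

The path between these two ends runs through a saddle point of exo shape.

A bond's progress is the share made of its change in Wiberg bond order from end to end of the path; the energies, electronic, in the gas phase, at B3LYP-D3(BJ)/def2-SVP, count from the complex of the two partners. The step has a barrier of 15.2 kcal/mol and a reaction energy of -24.4 kcal/mol. The saddle point in numbers: C5-C9 2.20 Å (bond order 0.38) and O4-C1 2.14 Å (bond order 0.33). There the two forming bonds have come 37% of their way on the mean; in its class, 415 steps computed alike, the median is 39% and eight of ten lie between 30% and 42%: this step lies inside that span. These steps split at their median reaction energy, -20.9 kcal/mol: the more downhill half has its saddle points at a median of 37%, the other half at 41%: in this class the bonds have come less far at the saddle points of the more downhill steps; this step is of the more downhill half. Three classes computed alike, in the order of their median reaction energies, each with that median and with the median of how far the bonds have come at its saddle points: an intramolecular Diels-Alder reaction, 166 steps: -36.3 kcal/mol, 35%; this step's class, 415 steps: -20.9 kcal/mol, 39%; a cheletropic loss of sulfur dioxide from a 3-sulfolene to a diene, 408 steps: +1.1 kcal/mol, 54%. In this step's class the bonds have come within 9 points of the class's median in eight of ten or more of the steps: so much to allow for on a next step of the class; less far the more downhill that next step is. At the more reliable ωB97M-V/def2-TZVP the median reaction energy for the cheletropic loss of sulfur dioxide from a 3-sulfolene to a diene would be about +14 kcal/mol in place of +1.1 kcal/mol.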